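Looking at `c1cccc2c1c(ccc2)Cn1nnc(CN2c3[c:6](OCC2=O)[cH:2][cH:1]cc3)c1.[CH3:7]>>c1(CN2C3=CC=[CH:1][C@H:2]([C:6]3OCC2=O)[CH3:7])nnn(Cc2cccc3ccccc32)c1`, the forecaster thought about what the ring would give up once C2 turned tetrahedral. As drawn, the step is an addition of a small carbon radical to a ring carbon of a six-membered aromatic ring. On the drawing one bond forms, C2-C7, between the ring carbon C2 and the methyl carbon C7. C2 sits between C1 and C6, and C6 carries the ring oxygen. In the product C2 bears the methyl group and its hydrogen, C6-C2 and C2-C1 are drawn as single bonds, and the unpaired electron is drawn on C6.

The forecaster expected the ring to lose its aromatic character in this step. The forecaster reasoned that the new carbon-carbon bond would pay back that cost and make the step moderately exothermic. The forecaster inferred an early transition state. The ring oxygen should offer some help through its lone pair. The forecaster judged the amide nitrogen to be of little influence. The triazole and naphthyl groups were expected to act mostly as spectators. The forecaster assumed that the electronic barrier would lie close to that of methyl addition to a simple benzene ring. The oxygen might lower it slightly. The forecaster reasoned that joining two species into one would add a free-energy cost on top through lost translational and rotational entropy. The forecaster concluded with one figure for the barrier and one for the C2-C7 separation.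

As for the calculation, barriers start from the isolated molecules, in gas-phase free energy (298 K and 1 atm, Grimme's treatment of low modes). Both geometries and energies were taken from OrbMol v2, a neural network potential. For the methyl radical meeting the substrate, the calculation returns a barrier of 19.4 kcal/mol. The blind guess of 17.0 kcal/mol for the barrier proved 2.4 kcal/mol too low. The balance of the step is a -3.4 kcal/mol reaction energy between the separate, relaxed molecules of the two sides. The path was traced from a single initial conformer.

The ring around C2 is the next place to look. The computation shows C6-C2 of length 1.38 Å at the reactant end of the path and a C2-C1 distance of 1.39 Å at the path's reactant end. Next come a C6-C2 distance of 1.40 Å at the saddle and a C2-C1 distance of 1.41 Å in the transition structure. The third picture holds a C6-C2 distance of 1.49 Å at the product end of the path and a C2-C1 distance of 1.50 Å at the path's product end. For the new bond itself, the computed structure shows C2-C7 of length 1.54 Å at the end of the path. Opposite that stands a C2-C7 distance of 2.19 Å at the saddle. The guess of 2.30 Å for C2-C7 was 0.11 Å too long. The potential was built to copy ωB97M-V/def2-TZVPD. The energy of the separated reactants was raised by four tenths of a kcal/mol, a shift fitted to DFT on similar steps.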